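Start with what the forecaster could see, and what stayed hidden. Visible were the drawn structures, the list of bonds that change, the method and the medium. Hidden was every number of the calculation. You are in the same position for a moment, so look at the reactant `[H]/N=[CH:4]\[C:2](=N\[H])[O:5][CH:6]=O`. The formyl carbon C6 hangs on the oxygen O5, O5 is bonded to C2, and C2 carries the imine carbon C4. The products are `N=[C:2]=[O:5]` and `[H]/N=[CH:4]\[CH:6]=O`. What must happen? C2-C4 breaks, C6-O5 breaks, and C6-C4 forms, so the formyl group moves from oxygen to carbon. The reacting atoms C4, C2, O5 and C6 make up a ring of four atoms at the transition state.

How did the forecaster reason from there? The forecaster argued that such a four-centre shift should be costly, since overlap between the migrating carbon and its two partners would be poor. It reasoned that two single bonds would have to give way while the new one was still undeveloped. Against that cost, the forecaster thought that both fragments would emerge comfortable. The forecaster pictured the nitrogen on C2 and the formyl carbonyl as helping along the way, and it expected them to moderate the cost. For the geometry, the forecaster expected C2-C4 to be stretched clearly past a single bond, since it thought the departing fragment would be almost complete. The forecaster judged C6-O5 to be weaker and polar, and it expected this bond to be somewhat less extended. The forecaster reasoned that the breaking bonds would be midway gone and the new bond partly made, so it expected a central transition state.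

Now the calculated geometry. Take the carbon-carbon bond that breaks: the optimised structures show a C2-C4 distance of 1.49 Å at the reactant end of the path and a C2-C4 distance of 1.81 Å at the transition state. The forecast of 2.00 Å for C2-C4 is 0.19 Å longer than the calculated value. What about the bond to oxygen? Here you find a C6-O5 distance of 1.36 Å at the reactant end of the path and a C6-O5 distance of 1.89 Å at the transition state. On this second length, the forecast of 1.85 Å for C6-O5 is 0.04 Å shorter than the calculated value and counts as a hit. The guess that C6-O5 would be less extended than C2-C4, however, does not hold. The new bond stands at a C6-C4 distance of 1.89 Å.

How far has each bond come? A word on terms: by bond order is meant the Wiberg bond order in the IAO basis, by charge the IAO charge. In the calculation, C2-C4 has covered 48% of the way to its product bond order at the transition state, and C6-C4 has covered 45% of the way to its product bond order. For the bond to oxygen, C6-O5 has covered 67% of the way to its product bond order. Over the set, on average the three forming and breaking bonds stand at 53% of their change in bond order. As to where the saddle point lies on the path, the blind forecast that the transition state would be central holds: the transition state is central.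

That leaves the height, and you need a convention for it: barriers are counted from the minimum at the reactant end of the path; unless something else is named they are given in electronic energy, in the gas phase, at B3LYP-D3(BJ)/def2-SVP. The two ends of the path are linked by a reaction energy in electronic energy between the minima at the two ends of the path at B3LYP-D3(BJ)/def2-SVP in the gas phase that comes to 2.7 kcal/mol. Between them the calculation finds a 75.4 kcal/mol barrier in electronic energy above the minimum at the reactant end of the path at B3LYP-D3(BJ)/def2-SVP in the gas phase. The blind forecast of 44.0 kcal/mol for the barrier in electronic energy above the minimum at the reactant end of the path at B3LYP-D3(BJ)/def2-SVP in the gas phase lies 31.4 kcal/mol under the calculated value.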